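Question: how does the vinyl group of `C=CC(=O)C(N)=C(N)N` travel from the carbonyl carbon to the diamino carbon, and what does the trip cost?

Start from the labelled reaction, `C=[CH:8][C:4](=[O:6])[C:9](N)=[C:1](N)N>>C=[CH:8][C:1](N)(N)[C:9](N)=[C:4]=[O:6]`. In the reactant C4 is a carbonyl carbon, doubly bonded to O6 and singly bonded to two carbons: C8, the inner carbon of a vinyl group, and C9. C9 bears one amino group and is doubly bonded to C1, which bears two amino groups. In the product `C=[CH:8][C:1](N)(N)[C:9](N)=[C:4]=[O:6]` the vinyl group sits on C1. The bond C1-C8 forms and the bond C4-C8 breaks. In the drawing C9-C1 drops to a single bond and C4-C9 rises to a double bond, so C4 ends up doubly bonded to both C9 and O6. The reacting atoms C1, C9, C4 and C8 make up a ring of four atoms at the transition state.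

From the structures alone a forecaster worked out what should happen. The forecaster reasoned that the two amino groups push electron density toward C9 and the carbonyl group, and it reasoned, mistakenly, that this makes C1 nucleophilic, when such a push makes C9 nucleophilic instead. It thought that C8 could accept a new bond while still attached to C4. The forecaster therefore expected the bond making to come before the bond breaking, through a bridged arrangement with C8 bound to both ends. It pictured a path with one transition state that would run in two stages. The forecaster judged the product to be the costlier structure, and it expected a late transition state on that ground. A high barrier was expected as well, since the forecaster thought such shifts inherently difficult and assumed that lost conjugation would add to the cost.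

Now follow the path. Two conventions are needed. On the energies, barriers are counted from the minimum at the reactant end of the path; unless something else is named they are given in electronic energy, in the gas phase, at B3LYP-D3(BJ)/def2-SVP. On the bonds, charges are IAO charges and bond orders are Wiberg bond orders in the IAO basis.

Look at the migrating carbon C8 and its two contacts on the reactant side of the summit: 27% into the stretch of the path in which the bonds change, the electronic energy at B3LYP-D3(BJ)/def2-SVP in the gas phase stands at 56.6 kcal/mol above the minimum at the reactant end of the path; C1-C8 is 2.22 Å long (bond order 0.14), C4-C8 is 1.71 Å long (0.76).

Where is the top of the path? The calculation gives a barrier of 67.5 kcal/mol in electronic energy above the minimum at the reactant end of the path at B3LYP-D3(BJ)/def2-SVP in the gas phase. On the same geometry it gives a barrier of 68.5 kcal/mol in electronic energy above the minimum at the reactant end of the path at ωB97M-V/def2-TZVP//B3LYP-D3(BJ)/def2-SVP in the gas phase. On the height: the blind forecast of 44.0 kcal/mol for the barrier in electronic energy above the minimum at the reactant end of the path at B3LYP-D3(BJ)/def2-SVP in the gas phase came out 23.5 kcal/mol too low. As to the place, the transition state lies at 53% of the stretch of the path in which the bonds change. On the character of the transition state: the blind forecast that the transition state would be late does not hold: judged by how far the bond changes have come, the transition state is central.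

Which of the two contacts of C8 changes when? For the new contact, C1-C8 reaches half of its change at 54% of the stretch of the path in which the bonds change. For the old contact, C4-C8 reaches half of its change at 48% of that stretch. On the sequence: the blind forecast that C1-C8 would change before C4-C8 along the path has the numbers leaning against it: they put C4-C8 ahead, though not by enough on every measure for a firm call. On the shape of the path: the forecast that the path would run in two stages does not hold: the path has a single stage.

What remains is to look at the same two contacts of C8 at the product end of the stretch: 99% into the stretch of the path in which the bonds change, the electronic energy at B3LYP-D3(BJ)/def2-SVP in the gas phase stands at 45.3 kcal/mol above the minimum at the reactant end of the path; C1-C8 is 1.58 Å long (bond order 0.93), C4-C8 is 2.34 Å long (0.05).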